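In `FC(F)[C:1]#[N+:9][S-:2].CC[CH:4]=[C:6](C)C>>CC[C@@H:4]1[C:1](C(F)F)=[N:9][S:2][C:6]1(C)C`, C1 carries a difluoromethyl group and a triple bond to N9, and N9 holds the terminal sulfur S2, with a formal plus on N9 and a formal minus on S2. On the other partner, C4 bears an ethyl group and one hydrogen, C6 bears two methyl groups, and a double bond joins them. C1-C4 and S2-C6 form; C1-N9 goes from triple to double as drawn, and C4-C6 drops to a single bond. The product is a five-membered ring. The step drawn here, read from left to right, is a 1,3-dipolar cycloaddition of a nitrile sulfide to an alkene.

The forecaster reasoned that the dipole would be inherently reactive, with a weak terminal sulfur. It reasoned that the difluoromethyl group should lower the dipole's empty orbital and suit the alkyl-rich alkene. The forecaster judged that an unactivated and hindered alkene would push the barrier up against that. The forecaster expected a downhill reaction, with two pi bonds traded for two sigma bonds and the polarized dipole used up. It thought that a weak carbon-sulfur bond at a quaternary carbon should trim that release of energy.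

For what follows, energies are given in electronic energy at ωB97M-V/def2-TZVP//B3LYP-D3(BJ)/def2-SVP in the gas phase, unless something else is named, and a barrier is counted from the separated molecules. The calculation finds a barrier in electronic energy above the separated molecules at ωB97M-V/def2-TZVP//B3LYP-D3(BJ)/def2-SVP in the gas phase that comes to 7.0 kcal/mol. On the height of that climb, the blind forecast of 13.0 kcal/mol for the barrier in electronic energy above the separated molecules at ωB97M-V/def2-TZVP//B3LYP-D3(BJ)/def2-SVP in the gas phase was 6.0 kcal/mol too high.

Other kinds of energy come next, one at a time. Zero-point energy is the first stop, and here the step shows a barrier in electronic energy with zero-point energy above the separated molecules at ωB97M-V/def2-TZVP//B3LYP-D3(BJ)/def2-SVP in the gas phase that comes to 8.0 kcal/mol. Enthalpy brings a barrier in enthalpy above the separated molecules at ωB97M-V/def2-TZVP//B3LYP-D3(BJ)/def2-SVP in the gas phase that comes to 7.6 kcal/mol. The harmonic treatment of free energy brings a barrier in free energy (harmonic, 1 atm) above the separated molecules at ωB97M-V/def2-TZVP//B3LYP-D3(BJ)/def2-SVP in the gas phase that comes to 21.2 kcal/mol. The treatment of low modes after Grimme gives each vibration an entropy between that of a harmonic oscillator and that of a free rotor, closer to the rotor the softer the vibration, while zero-point energy and enthalpy stay harmonic. Handled that way, the step shows a barrier in free energy (low modes after Grimme, 1 atm) above the separated molecules at ωB97M-V/def2-TZVP//B3LYP-D3(BJ)/def2-SVP in the gas phase that comes to 21.6 kcal/mol. The standard state is the last switch to try. The harmonic version then has a barrier in free energy (harmonic, 1 M) above the separated molecules at ωB97M-V/def2-TZVP//B3LYP-D3(BJ)/def2-SVP in the gas phase that comes to 19.3 kcal/mol. The version with treated low modes has a barrier in free energy (low modes after Grimme, 1 M) above the separated molecules at ωB97M-V/def2-TZVP//B3LYP-D3(BJ)/def2-SVP in the gas phase that comes to 19.7 kcal/mol.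

All of these count from the separated molecules. The count can begin at another point. There the calculation has a barrier in electronic energy above the complex of the two partners at ωB97M-V/def2-TZVP//B3LYP-D3(BJ)/def2-SVP in the gas phase that comes to 12.3 kcal/mol. The same start, with treated low modes, shows a barrier in free energy (low modes after Grimme, 1 atm) above the complex of the two partners at ωB97M-V/def2-TZVP//B3LYP-D3(BJ)/def2-SVP in the gas phase that comes to 13.7 kcal/mol. Counted from the complex of the two partners the barrier in electronic energy at B3LYP-D3(BJ)/def2-SVP in the gas phase is 8.3 kcal/mol higher than counted from the separated molecules. Keep basis-set superposition in mind: with a double-zeta basis, partners that sit close use each other's basis functions, so the complex and the saddle point both come out a few kcal/mol too low relative to the separated molecules.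

Now to where the step leads. The step has a reaction energy of -54.6 kcal/mol in electronic energy between the minima at the two ends of the path at ωB97M-V/def2-TZVP//B3LYP-D3(BJ)/def2-SVP in the gas phase. The geometry method gives a reaction energy of -43.4 kcal/mol in electronic energy between the minima at the two ends of the path at B3LYP-D3(BJ)/def2-SVP in the gas phase. The two sides show a reaction energy of -60.7 kcal/mol in electronic energy between the separate, relaxed molecules of the two sides at ωB97M-V/def2-TZVP//B3LYP-D3(BJ)/def2-SVP in the gas phase. The blind forecast of -45.0 kcal/mol for the reaction energy in electronic energy between the separate, relaxed molecules of the two sides at ωB97M-V/def2-TZVP//B3LYP-D3(BJ)/def2-SVP in the gas phase was 15.7 kcal/mol too high.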